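What the forecaster could see was the drawn reaction and the list of bonds that change; what it could not see was any number of the calculation. The reaction is `[H]/[N:8]=[CH:9]\C[CH:2](O)[N:5](O)[CH3:4]>>O[CH:2]1C[CH:9]1[NH2:8].O[N:5]=[CH2:4]`.

In the reactant, C2 bears a hydroxyl group and is bonded to N5, which bears a second hydroxyl group and the methyl carbon C4. At the other end of the chain, C9 is double-bonded to N8, and one methylene carbon links C9 to C2. Two bonds form, C2-C9 and N8-H4, and two break, C2-N5 and C4-H4. C2-C9 closes a three-membered ring with the methylene carbon. C4-N5 rises to a double bond, and C9-N8 drops to a single bond. The two fragments are `NC1CC1O` and `C=NO`. At the transition state the reacting atoms form a ring of six atoms.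

What should all this cost? The forecaster reasoned that closing the three-membered ring would be the costly part. It assumed that C2-N5 would have to stretch substantially before C2 could swing toward C9. It judged that a hydrogen shift from a saturated methyl carbon to nitrogen would also be costly. The forecaster concluded that the barrier would stand above those of ordinary pericyclic steps.

What should the transition state look like? The forecaster expected a late one because ring closure would pay only once the leaving bond had largely gone. It expected a C2-C9 distance already shortened from the reactant separation. H4 should already be past the middle of its transfer to N8.

Where does the new ring bond stand? The calculation has C2-C9 at 1.52 Å at the product end of the path. Next to that comes C2-C9 at 2.03 Å at the transition state. The forecast of 2.15 Å for C2-C9 is 0.12 Å longer than the calculated value and counts as a hit.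

The new bond to H4 comes next. Its final value is N8-H4 at 1.02 Å at the product end of the path. The optimised saddle structure has N8-H4 at 1.39 Å at the transition state. For this distance, the forecast of 1.35 Å for N8-H4 is 0.04 Å shorter than the calculated value and counts as a hit.

The two bonds that break start from C2-N5 at 1.46 Å at the reactant end of the path and C4-H4 at 1.11 Å. Then come C2-N5 at 2.46 Å at the transition state and C4-H4 at 1.31 Å.

Bond orders take the question further, and by bond order is meant the Wiberg bond order in the IAO basis, by charge the IAO charge, at B3LYP-D3(BJ)/def2-SVP. The two new bonds compare directly: the bond order of C2-C9 at the transition state, 0.36, and that of N8-H4, 0.39, are about the same. The two bonds that change order show a C4-N5 bond order of 1.32 at the transition state and a C9-N8 bond order of 1.50. C2-C9 has covered 39% of the way to its product bond order, and N8-H4 has covered 42% of the way to its product bond order. C2-N5 has covered 73% of the way to its product bond order, and C4-H4 has covered 44% of the way to its product bond order. The guess that H4 would already be past the middle of its transfer does not hold: it is still a little short of the middle. The path has a single stage, and along the path C2-N5 changes before C2-C9. The four forming and breaking bonds have made 49% of their change in bond order on average at the transition state. The blind forecast that the transition state would be late does not hold: the saddle point is central.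

What happens to the charge on the travelling hydrogen? The calculation starts from 0.10 e on H4 at the reactant end of the path, and beside it stands 0.16 e on H4 at the transition state. The carbon that loses N5 carries 0.19 e on C2 at the reactant end of the path, and then 0.11 e on C2 at the transition state.

Which motion carries the saddle point over the ridge? The structure has a single imaginary frequency of 1180i cm-1. N8-H4 makes up 53% of the stretching of the four forming and breaking bonds in the imaginary mode, and C4-H4 makes up 47% of the stretching of the four forming and breaking bonds in the imaginary mode. C2-C9 makes up 1% of the stretching of the four forming and breaking bonds in the imaginary mode, and C2-N5 makes up 0% of the stretching of the four forming and breaking bonds in the imaginary mode.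

How high is the climb? The level is M06-2X/def2-TZVP//B3LYP-D3(BJ)/def2-SVP in the gas phase and the energies are given in electronic energy, unless something else is named; a barrier is counted from the minimum at the reactant end of the path. The step comes with a 21.5 kcal/mol reaction energy in electronic energy between the minima at the two ends of the path at M06-2X/def2-TZVP//B3LYP-D3(BJ)/def2-SVP in the gas phase. The calculation gives an 84.2 kcal/mol barrier in electronic energy above the minimum at the reactant end of the path at M06-2X/def2-TZVP//B3LYP-D3(BJ)/def2-SVP in the gas phase. The blind forecast of 58.0 kcal/mol for the barrier in electronic energy above the minimum at the reactant end of the path at M06-2X/def2-TZVP//B3LYP-D3(BJ)/def2-SVP in the gas phase lies 26.2 kcal/mol under the calculated value.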